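As drawn in `CC(C)C[CH2:5][S:7][S@:2](C)=[O:6]>>CC(C)C[CH:5]=[S:7].C[S:2][OH:6]`, C5 carries an isobutyl group and H5, S2 carries a methyl group and O6 and is a stereocentre, and S7 links C5 to S2. The step drawn here, read from left to right, is a syn elimination of a thiosulfinate over five centres, giving a thiocarbonyl compound and a sulfenic acid. The reactant `CC(C)C[CH2:5][S:7][S@:2](C)=[O:6]` is the thiosulfinate, `CC(C)C[CH:5]=[S:7]` the thiocarbonyl compound and `C[S:2][OH:6]` the sulfenic acid. H5 passes from C5 to O6: the C5-H5 bond breaks and the H5-O6 bond forms. The S7-S2 bond breaks, which parts the two products. C5-S7 rises to a double bond, and S2-O6 drops to a single bond. S2 is no stereocentre in the sulfenic acid, where it has only the methyl group and O6 as partners. At the saddle point, H5, C5, S7, S2 and O6 form a ring of five atoms. As its zero a barrier has the reactant at its lowest located minimum; the barriers told here are electronic energies, all at B3LYP-D3(BJ)/def2-SVP; the geometries are those optimised in the gas phase, and a solvent model enters by single-point energies on them. For this step the calculation gives a barrier of 18.6 kcal/mol in a conductor-like polarizable continuum model of acetonitrile and of 17.9 kcal/mol in the SMD (solvation model based on density) continuum model of acetonitrile, a shift of -0.7 kcal/mol with the change of model. Across the 89 steps counted in this class, the median of the shifts is -0.5 kcal/mol, and -0.7 kcal/mol to -0.3 kcal/mol is the span of eight in ten; this step, itself counted, lies at the lower edge of that span. Turning to a further step of this class, the estimate of the barrier in the SMD model of acetonitrile is the value in the conductor-like model of acetonitrile less 0.5 kcal/mol, the margin being 0.2 kcal/mol (so far does the span reach from its median); the margin tells how well the one model's barrier can stand in for the other's, nothing on either model's accuracy. For the step at hand, 18.6 kcal/mol less 0.5 kcal/mol gives 18.1 kcal/mol; computed in the SMD model of acetonitrile, the barrier is 17.9 kcal/mol, and that leaves 0.2 kcal/mol, inside the margin; had nothing been taken off, 0.7 kcal/mol would lie between the two. The def2-SVP basis is too small for the bonds of oxidised sulfur. On the same geometries the more reliable ωB97M-V/def2-TZVP puts this step's gas-phase barrier 9.8 kcal/mol higher than B3LYP-D3(BJ)/def2-SVP does.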